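The structure is `N#Cc1ccc(Cn2cncc2Cn2c[c:10]([C:8]#N)[c:9](-[c:2]3[cH:1]ccc4ccc[cH:3][c:5]43)[cH:6]2)cc1`. Both geometries and energies were produced by a neural network potential named OrbMol v2. Begin at the far end, at the benzene ring that carries a cyano group opposite a methylene link. That methylene leads to a nitrogen of an imidazole ring, and the ring carbon beside this nitrogen holds a second methylene. The second methylene ends on the nitrogen of a pyrrole ring. Around the pyrrole, C6 carries H6, C9 carries a naphthalene, and C10 carries a cyano group whose carbon is C8. The naphthalene is joined through C2, which is bonded to C1 and to the ring-fusion atom C5. H1 sits on C1, and H3 sits on the carbon bonded to C5 in the other ring of the naphthalene. The moving part is the single bond C9-C2, and the two methylene links hold the benzene ring and the imidazole away from it.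

No bond forms or breaks: this is a rotation around the bond linking two aromatic rings, through the plane. Of the four atoms beside the axis, C5 belongs to a fused ring, C1 bears a hydrogen, C10 bears a cyano group and C6 bears a hydrogen. Going through the plane brings C10 past C1 and C6 past C5. Only this passage was computed, not the one that brings C10 past C5.

The drawing leaves several questions open. How far from a common plane do the two rings stand at each stage? How near does the cyano group come to H1 as it goes by, and how near do H6 and H3 come? Does the bond C9-C2 stretch on the way up, and does the angle at C2 open? How high does the barrier lie, and do the two ends differ in energy?

The twist about C9-C2 is about 40° at the outset, 5° at the top and about 40° at the finish. The torsion angle C10-C9-C2-C5 is -170° at the top. Where C10 passes C1, the nearest approach is C8···H1 at 2.19 Å. At the top, where C6 meets C5, H6···H3 is down to 1.74 Å. C9-C2 comes to 1.49 Å at the top, against 1.48 Å at the outset and 1.48 Å at the finish. The angle C9-C2-C1 is 118° at the outset, 118° at the top and 119° at the finish.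

The zero is the starting minimum, with gas-phase electronic energy. The passage requires a climb of 4.5 kcal/mol to the saddle point. The path began from one starting conformer. The end minus the start comes to 0.0 kcal/mol, and the two count as level. The potential aims to copy ωB97M-V/def2-TZVPD.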